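Stand with me at the reactant end of the path, where every bond is still as drawn. You have two molecules. One is `C[C:8]#[N+:2][O-:3]`: a methyl group on C8, a triple bond from C8 to N2, and O3 on N2, with a formal positive charge on the nitrogen and a formal negative charge on the oxygen. The other is `CS[CH:9]=[CH2:7]`: a carbon-carbon double bond whose inner carbon C9 carries the methylthio group and whose outer carbon C7 is a plain methylene end.

Now look at the product, `CS[C@@H:9]1[O:3][N:2]=[C:8](C)[CH2:7]1`. What has to happen to get there? Two bonds form. C8-C7 forms, carbon to carbon, and O3-C9 forms, oxygen to the carbon that bears sulfur. In the drawing the C8-N2 triple bond becomes a double bond, and C7-C9 drops to a single bond. The whole change is `C[C:8]#[N+:2][O-:3].CS[CH:9]=[CH2:7]>>CS[C@@H:9]1[O:3][N:2]=[C:8](C)[CH2:7]1`. Count the atoms that take part, C8, N2, O3, C9 and C7: the reacting atoms form a ring of five at the transition state, and the product holds a five-membered ring with nitrogen and oxygen side by side.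

That leaves you with questions the drawing cannot settle. Where on the path does the transition state lie? How high is it? Do the two new bonds change together or one after the other?

Two conventions, and then we walk. On bonding, bond orders are Wiberg bond orders in the IAO basis and charges are IAO charges. On energies, barriers are counted from the complex of the two partners; unless something else is named they are given in electronic energy, in the gas phase, at B3LYP-D3(BJ)/def2-SVP.

Where is the top of the hill? As the calculation locates it, the transition state comes at 26% of the stretch of the path in which the bonds change. Go to that place and look at the two gaps that have to close, the one between the carbons and the one between oxygen and carbon: at 26% of the stretch of the path in which the bonds change the electronic energy at B3LYP-D3(BJ)/def2-SVP in the gas phase is 15.1 kcal/mol above the complex of the two partners, with C8-C7 at 2.16 Å (bond order 0.31), O3-C9 at 2.51 Å (0.17). You can read the position of the saddle point from the bonds as well: judged by how far the bond changes have come, the transition state is early.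

How high is the climb, then? The path's own top corresponds to a 15.1 kcal/mol barrier in electronic energy above the complex of the two partners at B3LYP-D3(BJ)/def2-SVP in the gas phase. A second energy on the same geometry yields a 17.8 kcal/mol barrier in electronic energy above the complex of the two partners at ωB97M-V/def2-TZVP//B3LYP-D3(BJ)/def2-SVP in the gas phase.

Next, the sequence. Keep your eye on both forming bonds as you move on toward the product, and ask where each passes its midpoint. For the carbon-carbon bond, C8-C7 is half changed at 37% of the stretch of the path in which the bonds change. For the oxygen-carbon bond, O3-C9 is half changed at 60% of that stretch. As for the order, along the path O3-C9 lags behind C8-C7. Does that split the path into separate episodes? In the computed profile, along the path the bonds change in one stage.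

Finally, walk to the product end and look once again at the same two contacts, now sides of the closed ring: at 100% of the stretch of the path in which the bonds change the electronic energy at B3LYP-D3(BJ)/def2-SVP in the gas phase is 30.6 kcal/mol below the complex of the two partners, with C8-C7 at 1.52 Å (bond order 0.98), O3-C9 at 1.57 Å (0.85).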